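For the step `C[Si](C)(C)O[C:9]([CH2:4][SiH:8](C)C)=[O:1]>>C[Si](C)(C)O[C:9](=[CH2:4])[O:1][SiH:8](C)C`, which bonds change, and what margin belongs on a further step of its class? A dimethylsilyl group sits on the methylene carbon C4 of the reactant `C[SiH:8](C)[CH2:4][C:9](=[O:1])O[Si](C)(C)C`. Next to C4 stands the carbonyl carbon C9, which holds O1 by a double bond and also carries a trimethylsilyloxy group. The reactant is the trimethylsilyl ester of dimethylsilylacetic acid. The silicon Si8 bears two methyl groups and one hydrogen beside its bond to C4, and O1 has C9 as its one partner. As drawn, from left to right, this step is a 1,3-shift of a silyl group from carbon to oxygen. The product `[CH2:4]=[C:9]([O:1][SiH:8](C)C)O[Si](C)(C)C` is a ketene acetal and an isomer of the reactant: C9 bears two silyloxy groups, the trimethylsilyloxy group and a dimethylsilyloxy group, and C4 is a terminal methylene carbon. On the product side Si8-O1 is the new bond, and Si8-C4 is gone. C4-C9 rises to a double bond, and C9-O1 drops to a single bond. O1 now links C9 and Si8. All energies are electronic energies in the gas phase; the two levels differ in how the energy is computed, not in the structures: the geometries are those of B3LYP-D3(BJ)/def2-SVP; a reaction energy is the difference between the reactant and the product, each at its lowest located minimum. The reaction energy of this step is 6.4 kcal/mol at B3LYP-D3(BJ)/def2-SVP, 3.5 kcal/mol at B3LYP-D3(BJ)/def2-TZVP, a shift of -2.9 kcal/mol. For this class (203 counted steps), the shift has a median of -2.5 kcal/mol, eight of ten from -3.3 kcal/mol to -1.8 kcal/mol; among those counted, this step lies inside that span. For a further step of this class, the class's rule gives that step's reaction energy at B3LYP-D3(BJ)/def2-TZVP as the one at B3LYP-D3(BJ)/def2-SVP less 2.5 kcal/mol, give or take 0.8 kcal/mol (how far that span reaches from its median); what the margin covers is the shift's spread among the counted steps, not the error of either level. On this step: 6.4 kcal/mol less 2.5 kcal/mol gives 3.9 kcal/mol, against 3.5 kcal/mol at B3LYP-D3(BJ)/def2-TZVP, 0.4 kcal/mol away, inside the margin.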